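`C[N+:4](C)([CH2-:8])[CH2:7][CH3:6]`

Look at the groups around the positive nitrogen N4 in this drawing: `C[N+:4](C)([CH2-:8])[CH2:7][CH3:6]>>C[N:4](C)[CH3:8].[CH2:7]=[CH2:6]`. As drawn, from left to right, this step is an alpha',beta elimination of a free ammonium ylide over five centres, the ylide carbon taking the beta hydrogen, giving an alkene and a tertiary amine.

What stands on the left? You have one molecule, `[CH2-:8][N+:4](C)(C)[CH2:7][CH3:6]`. N4 carries four carbon groups: two methyl groups, an ethyl group joined through C7, and the methylene carbon C8. N4 bears the formal positive charge, and C8 bears the formal negative charge. Where is H6? It sits on C6, the methyl end of the ethyl group. What stands on the right? You have two neutral molecules: the tertiary amine `C[N:4](C)[CH3:8]`, with three methyl groups on N4, one of them built on C8, and the alkene `[CH2:7]=[CH2:6]`, made of C6 and C7. Which bonds are new? H6-C8 forms, and C6-C7 rises to a double bond. Which are gone? H6-C6 and C7-N4 break.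

Reaction energies are differences between the separate, relaxed molecules of the two sides; one set of geometries, optimised at B3LYP-D3(BJ)/def2-SVP, serves both levels; the comparison is of electronic energies in the gas phase. For this step the calculation gives a reaction energy of -44.1 kcal/mol at B3LYP/def2-SVP and of -37.7 kcal/mol at B3LYP-D3(BJ)/def2-SVP, a shift of +6.4 kcal/mol. Within the class, over 34 counted steps, the median shift is +7.7 kcal/mol and eight of ten fall between +6.8 kcal/mol and +7.9 kcal/mol; this step, one of those counted, lies under that span. On a further step of the class, add 7.7 kcal/mol to the value at B3LYP/def2-SVP, and the result estimates its reaction energy at B3LYP-D3(BJ)/def2-SVP, allowing 0.9 kcal/mol (how far the span above reaches from its median); it is the shift's spread that the margin measures: how near either level comes to the true value is another matter. For this step the rule yields -44.1 kcal/mol plus 7.7 kcal/mol, that is -36.4 kcal/mol, against -37.7 kcal/mol at B3LYP-D3(BJ)/def2-SVP; 1.3 kcal/mol apart, outside the margin.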